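`[Pd+:6]([c:4]1cccc(NC(=O)Nc2c(C)cccc2C)c1)(<-[P:3](C)(C)c1ccccc1)<-[OH:2][B-:1](O)(O)[c:5]1cccs1`

One aryl group, the phenyl ring at C4, sits on Pd6, and the other, the thienyl ring at C5, sits on B1.

`[Pd+:6]([c:4]1cccc(NC(=O)Nc2c(C)cccc2C)c1)(<-[P:3](C)(C)c1ccccc1)<-[OH:2][B-:1](O)(O)[c:5]1cccs1>>[Pd:6]([c:4]1cccc(NC(=O)Nc2c(C)cccc2C)c1)(<-[P:3](C)(C)c1ccccc1)([c:5]1cccs1)<-[OH:2][B:1](O)O`

Pd6 also holds P3 and O2, and O2 is a hydroxyl group on B1, which carries further hydroxyl groups. The phenyl ring bears a urea chain ending in a dimethylphenyl group. What happens here is the transmetalation of an aryl boronate to palladium. This is one step of the cycle, from a complex taken as formed. P3 belongs to dimethylphenylphosphine. One bond is made, Pd6-C5, and one is lost, C5-B1.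

The forecaster read the start as a cationic, T-shaped palladium centre with an open site trans to P3, held by the strong donor C4, the basic phosphine and the weakly bound hydroxyl O2. It judged the bond between C5 and B1 already electron rich, as the boron is tetrahedral and anionic, and it expected C5 to slide into the open site through an easily formed ring of palladium, oxygen, boron and carbon. It reasoned that the thienyl ring can lean its pi face towards the metal, and it counted ring strain and the placing of C5 trans to the phosphine as the main costs. With the cation and borate charges already paired, it anticipated a low barrier. It pictured an early to central saddle point, with the forming bond still longer than its final value and the breaking bond only partly stretched. It expected a clearly downhill step overall, as a strong bond from palladium to carbon, neutral trigonal boron and the loss of charge separation outweigh a weakly held boric acid trans to C4 and the new aryl trans to the phosphine.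

Barriers are gas-phase electronic energies above the starting form. The neural network potential OrbMol v2 stands in for ωB97M-V/def2-TZVPD throughout; only one starting conformer was followed. The calculation finds a saddle point 7.0 kcal/mol above the start. The forecast of 10.0 kcal/mol for the barrier was 3.0 kcal/mol too high. The second minimum sits 10.7 kcal/mol below the first. The step carries a barrier of 17.7 kcal/mol for the way back. On end minus start the forecaster said -16.0 kcal/mol, which is 5.3 kcal/mol too low.

At the top the four atoms on Pd6 pair off, C5 across from P3 and O2 across from C4. At the top Pd6-C5 comes to 2.12 Å; it is 2.31 Å at the outset and 2.04 Å at the finish. For the forming bond at the saddle point the guess was 2.25 Å, 0.13 Å too long. C5-B1 is 1.67 Å at the outset and 2.02 Å at the top. For the breaking bond at the saddle point the guess was 1.85 Å, 0.17 Å too short. At the outset the angle Pd6-C5-B1 is 87°, at the top 80°. Pd6-O2 is 2.14 Å at the outset and 2.17 Å at the top. Pd6-P3 reads 2.30 Å at the top, against 2.25 Å at the outset and 2.33 Å at the finish. B1-O2 is 1.54 Å at the outset, 1.48 Å at the top and 1.39 Å at the finish. The total of the angles between the oxygens at B1 goes from 330° at the outset to 344° at the top and to 360° at the finish.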